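How high is the barrier of this step, and which number should I quote for it?

Start with the drawing, `C[S@@:3]([CH2:8][C:5](N1CCCC1)=[CH2:2])=[O:9]>>C[S:3][O:9][CH2:2][C:5](N1CCCC1)=[CH2:8]`. C5 carries the pyrrolidine nitrogen and a double bond to C2, and its third neighbour is C8. C8 is joined to S3, which bears a methyl group and O9. Going from left to right, C2-O9 forms and C8-S3 breaks, while C5-C8 rises to a double bond, and C2-C5 and S3-O9 each drop to a single bond. At the transition state the reacting atoms form a ring of five atoms.

As drawn, from left to right, this step is a [2,3]-sigmatropic rearrangement of an allylic sulfoxide or selenoxide (the Mislow-Evans type).

The forecaster reasoned that the pyrrolidine nitrogen on C5 would push electron density onto C2 and, probably mistakenly, that this would make C2 a better partner for O9, which is itself nucleophilic and should prefer an electron-poor carbon. The forecaster expected that push to lower the barrier relative to a plain allyl sulfoxide. The forecaster judged that the trade of a strong sulfur-oxygen bond and a carbon-sulfur bond for a weaker sulfur-oxygen bond and a carbon-oxygen bond would favour the reactant. It concluded that the product should lie uphill of the reactant.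

One convention comes first: unless something else is named, an energy here is an electronic energy at ωB97M-V/def2-TZVP on geometries from B3LYP-D3(BJ)/def2-SVP in the gas phase and a barrier is counted from the reactant at its lowest located minimum. Our reference value is a barrier of 31.0 kcal/mol in electronic energy above the reactant at its lowest located minimum at ωB97M-V/def2-TZVP//B3LYP-D3(BJ)/def2-SVP in the gas phase. The blind forecast of 22.0 kcal/mol for the barrier in electronic energy above the reactant at its lowest located minimum at ωB97M-V/def2-TZVP//B3LYP-D3(BJ)/def2-SVP in the gas phase lies 9.0 kcal/mol under the calculated value.

Now go through the kinds of energy in turn. Zero-point energy brings us to a barrier of 30.0 kcal/mol in electronic energy with zero-point energy above the reactant at its lowest located minimum at ωB97M-V/def2-TZVP//B3LYP-D3(BJ)/def2-SVP in the gas phase. Enthalpy comes next, with a barrier of 29.7 kcal/mol in enthalpy above the reactant at its lowest located minimum at ωB97M-V/def2-TZVP//B3LYP-D3(BJ)/def2-SVP in the gas phase. Going from electronic energy to enthalpy at B3LYP-D3(BJ)/def2-SVP in the gas phase lowers the barrier, counted from the reactant at its lowest located minimum, by 1.3 kcal/mol.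

The free energy of activation is the free-energy difference between the transition state and the starting point of the count, and it is the quantity that goes into a rate. For this step the calculation has a barrier of 30.7 kcal/mol in free energy (harmonic, 1 atm) above the reactant at its lowest located minimum at ωB97M-V/def2-TZVP//B3LYP-D3(BJ)/def2-SVP in the gas phase. Going from electronic energy to free energy (harmonic, 1 atm) at B3LYP-D3(BJ)/def2-SVP in the gas phase moves the barrier, counted from the reactant at its lowest located minimum, by 0.3 kcal/mol: the two values count as about the same. Treating the low modes after Grimme brings a barrier of 30.3 kcal/mol in free energy (low modes after Grimme, 1 atm) above the reactant at its lowest located minimum at ωB97M-V/def2-TZVP//B3LYP-D3(BJ)/def2-SVP in the gas phase. Going from electronic energy to free energy (low modes after Grimme, 1 atm) at B3LYP-D3(BJ)/def2-SVP in the gas phase moves the barrier, counted from the reactant at its lowest located minimum, by 0.7 kcal/mol: the two values count as about the same. Changing the standard state leaves us with a barrier of 30.7 kcal/mol in free energy (harmonic, 1 M) above the reactant at its lowest located minimum at ωB97M-V/def2-TZVP//B3LYP-D3(BJ)/def2-SVP in the gas phase and a barrier of 30.3 kcal/mol in free energy (low modes after Grimme, 1 M) above the reactant at its lowest located minimum at ωB97M-V/def2-TZVP//B3LYP-D3(BJ)/def2-SVP in the gas phase.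

Next, ask where the count begins. The minimum at the reactant end of the path is a starting point of its own. From there the step has a barrier of 29.2 kcal/mol in electronic energy above the minimum at the reactant end of the path at ωB97M-V/def2-TZVP//B3LYP-D3(BJ)/def2-SVP in the gas phase.

And where does the step lead? The path shows a reaction energy that comes to -12.9 kcal/mol in electronic energy between the minima at the two ends of the path at B3LYP-D3(BJ)/def2-SVP in the gas phase. The path also shows a reaction energy that comes to -1.8 kcal/mol in electronic energy between the minima at the two ends of the path at ωB97M-V/def2-TZVP//B3LYP-D3(BJ)/def2-SVP in the gas phase. The calculation reports a reaction energy that comes to 0.0 kcal/mol in electronic energy between the reactant and the product, each at its lowest located minimum at ωB97M-V/def2-TZVP//B3LYP-D3(BJ)/def2-SVP in the gas phase. The blind forecast of 12.0 kcal/mol for the reaction energy in electronic energy between the reactant and the product, each at its lowest located minimum at ωB97M-V/def2-TZVP//B3LYP-D3(BJ)/def2-SVP in the gas phase lies 12.0 kcal/mol over the calculated value. In solution an allylic sulfoxide is as a rule more stable than its sulfenate, so that rearrangement usually runs slightly uphill.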